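`CC(=O)[N-:6]/[N+:8](C)=[N:4]/C.C=CC[CH:7]=[CH2:1]`

Your four bonds today are N4-C7, N6-C1, N4-N8 and C7-C1, and you read them off this reaction as drawn: `CC(=O)[N-:6]/[N+:8](C)=[N:4]/C.C=CC[CH:7]=[CH2:1]>>C=CC[C@@H:7]1[N:4](C)[N:8](C)[N:6](C(C)=O)[CH2:1]1`. The step drawn here, read from left to right, is a 1,3-dipolar cycloaddition of an azimine to an alkene.

What is the azimine made of? Its backbone is three nitrogens in a row: N6, then N8, then N4. The central atom, N8, carries a methyl group and the formal positive charge. N6, at one end of the row, carries an acetyl group and the formal negative charge. N4, at the other end, carries a methyl group and is joined to N8 by a double bond as drawn.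

And the other partner? It is a chain of five carbons with a double bond at each end. Only one of these double bonds has labels, C7-C1. Here C1 is a terminal methylene, while C7 bears one hydrogen and an allyl group. The double bond inside that allyl group carries no label, and you find it drawn unchanged on the product side.

Now, what has to change between these atoms? N4 bonds to C7, and N6 bonds to C1. So two bonds form, N4-C7 and N6-C1, and no bond breaks outright. N4-N8 drops to a single bond, and C7-C1 drops to a single bond.

What is new in the product? It has a neutral five-membered ring of three nitrogens and two carbons, closed through N4-C7 and N6-C1. In that ring, N4 and N8 each bear a methyl group, N6 bears the acetyl group, C7 bears the allyl group and one hydrogen, and C1 is a methylene.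

Electronic energies in the gas phase, barriers from the separated molecules; both levels on geometries from B3LYP-D3(BJ)/def2-SVP. This step's numbers are for its endo transition state. Between B3LYP-D3(BJ)/def2-SVP and B3LYP-D3(BJ)/def2-TZVP this step's barrier moves by +5.8 kcal/mol: from 7.3 kcal/mol to 13.1 kcal/mol. Of its class 154 steps are computed alike: for them that move has a median of +6.4 kcal/mol, and eight of ten lie between +4.5 kcal/mol and +7.8 kcal/mol: this step lies inside that span. The barrier at B3LYP-D3(BJ)/def2-SVP with the class's median added came within 1.9 kcal/mol of the barrier at B3LYP-D3(BJ)/def2-TZVP in eight of ten or more of these steps: allow for as much on a next step of the class. On this step itself 7.3 kcal/mol with the median added gives 13.7 kcal/mol, 0.6 kcal/mol from the 13.1 kcal/mol at B3LYP-D3(BJ)/def2-TZVP: within that allowance.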